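On seeing `c1(cc(C(N[C@H]2C[C@H]3CCC[N:2]3[C@@H](C2)C)=O)c(cc1N)OC)Cl.[CH2:1]([Br:4])C=C>>C=C[CH2:1][N@+:2]12CCC[C@@H]1C[C@H](NC(=O)c1cc(Cl)c(N)cc1OC)C[C@H]2C.[Br-:4]`, the forecaster thought of N2 attacking C1 from the back and of bromide leaving. In kind, the step is a displacement of halide from an alkyl halide by a tertiary amine.

Quick reading of the drawing, for later me. The substrate has a five-membered ring fused to a six-membered ring, and the six-membered ring carries a methyl group and an amide nitrogen. The amide links that ring to a benzene ring with methoxy, amino and chloro groups. N2 is the ring nitrogen shared by both rings, and it is bonded to three carbons. C1 is the methylene carbon of the allyl bromide, between the vinyl group and Br4. Two bonds change: N2-C1 forms and C1-Br4 breaks. In the product N2 bears four carbons and a formal positive charge. Both reactants are neutral, and the product side is a cation and a bromide anion.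

Now the forecaster's reasoning. The forecaster reasoned that two neutral partners would become a charge-separated ion pair. It reasoned that the developing charges would lack stabilisation here and that the barrier should reflect this. The vinyl group should help, because its pi system would overlap the p-like orbital at C1. That should let the allylic carbon react more easily than a simple alkyl carbon. Bromide should also be a good leaving group with a fairly weak bond to carbon. Against this, the forecaster argued that the three carbon substituents on N2 would offset the allylic help. Those substituents should also lengthen the forming bond slightly. The forecaster concluded that the barrier would come from that balance of help and cost. It expected C1-Br4 to be stretched beyond its normal length at the saddle point. It also expected N2-C1 to be longer than a finished bond there.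

Now the calculation. The neural network potential OrbMol v2 provided the energies and geometries. For the energies, counting starts at the complex of both partners, with gas-phase electronic energy, unless said otherwise.

How high is the climb? The computation yields a barrier of 26.9 kcal/mol. The blind forecast of 18.0 kcal/mol for the barrier lies 8.9 kcal/mol under the calculated value. One initial conformer stands behind the barrier.

Next, the two changing bonds at the saddle point. GFN2-xTB supplied charges and Wiberg bond orders. The saddle point shows N2-C1 with a bond order of 0.31 at the saddle and C1-Br4 with a bond order of 0.47.

Lengths now, with the bond to bromine. The optimised structures have C1-Br4 of length 1.96 Å at the reactant end and C1-Br4 at 2.53 Å in the transition structure. The guess of 2.50 Å for C1-Br4 is 0.03 Å shorter than the calculated value.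

Then the nitrogen side, where the computed geometries give N2-C1 measuring 1.52 Å in the path's last minimum and N2-C1 at 2.09 Å at the transition state. The forecast of 2.10 Å for N2-C1 is 0.01 Å longer than the calculated value. The potential mimics ωB97M-V in def2-TZVPD.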